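`C[C:4]1=[CH:6][CH:5]=[CH:8]C1.C1COC([CH:1]=[O:9])O1`

When one diene adds across the carbonyl of four different aldehydes, what changes from member to member along with the barrier?

The only place that varies is the group on C1, and that group sits directly on a reacting atom. The diene is the same throughout, `C[C:4]1=[CH:6][CH:5]=[CH:8]C1`: C4 is one reacting end and carries a methyl group, C8 is the other reacting end and carries a hydrogen, and a ring methylene joins the two ends. In the aldehyde, the carbonyl carbon C1 and the oxygen O9 are the reacting atoms, and C1 bears a hydrogen beside the varied group. The reaction of the first member is drawn as `C[C:4]1=[CH:6][CH:5]=[CH:8]C1.C1COC([CH:1]=[O:9])O1>>C[C@:4]12C[C@H:8]([CH:5]=[CH:6]1)[O:9][C@@H:1]2C1OCCO1`. Two bonds form, C4-C1 and C8-O9, and the product is a bridged system with oxygen in one ring. C4-C6 drops to a single bond, C5-C8 drops to a single bond and C1-O9 drops to a single bond, while C6-C5 rises to a double bond. At the transition state of all four members, the atoms C4, C6, C5, C8, O9 and C1 form a ring of six atoms.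

The aldehydes differ in what the carbon next to C1 bears. In `[O:9]=[CH:1]C1OCCO1` the group is 1,3-dioxolan-2-yl, and that carbon bears two ring oxygens. The acetoxymethyl group of `CC(=O)OC[CH:1]=[O:9]` is a methylene bearing one ester oxygen. The propyl group of `CCC[CH:1]=[O:9]` is a plain carbon chain with no heteroatom. Finally, `[O:9]=[CH:1]C(F)F` has the difluoromethyl group, whose carbon bears two fluorines. As drawn, the members thus fall into three groups: two heteroatoms on the carbon next to C1 in the 1,3-dioxolan-2-yl and difluoromethyl members, one in the acetoxymethyl member, and none in the propyl member.

The forecaster pictured the diene as electron-rich and expected the barrier to fall as the aldehyde became a better acceptor. The two fluorines should pull strongly on the carbonyl and stay compact, and the forecaster expected the lowest barrier for the difluoromethyl member. The two acetal oxygens should also withdraw electrons, and the forecaster expected second place for the 1,3-dioxolan-2-yl member. The single ester oxygen should give a milder pull, and the forecaster expected third place for the acetoxymethyl member. The propyl group should donate electrons by induction and raise the acceptor orbital of the carbonyl, and the forecaster expected the highest barrier there.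

As for the footing of the energies, the level is ωB97M-V/def2-TZVP//B3LYP-D3(BJ)/def2-SVP in the gas phase, the energies are given in electronic energy and a barrier is counted from the separated molecules, unless something else is named. The blind forecast that the barriers would rise in the order the difluoromethyl member, the 1,3-dioxolan-2-yl member, the acetoxymethyl member and the propyl member holds as far as the calculation tells them apart: in rising order of the barrier in electronic energy above the separated molecules at ωB97M-V/def2-TZVP//B3LYP-D3(BJ)/def2-SVP in the gas phase: the difluoromethyl member, 12.8 kcal/mol, and the 1,3-dioxolan-2-yl member, 13.5 kcal/mol, about the same; the acetoxymethyl member, 18.6 kcal/mol; the propyl member, 21.2 kcal/mol. The four barriers span a range of 8.4 kcal/mol between the lowest and the highest value of the barrier in electronic energy above the separated molecules at ωB97M-V/def2-TZVP//B3LYP-D3(BJ)/def2-SVP in the gas phase in the series. Beside it stands a range of 9.9 kcal/mol between the lowest and the highest value of the barrier in electronic energy above the separated molecules at B3LYP-D3(BJ)/def2-SVP in the gas phase in the series.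

Which other quantity changes from member to member together with these barriers? Start with the reaction energy.

In rising order of the reaction energy in electronic energy between the separate, relaxed molecules of the two sides at ωB97M-V/def2-TZVP//B3LYP-D3(BJ)/def2-SVP in the gas phase: the difluoromethyl member, -18.6 kcal/mol; the 1,3-dioxolan-2-yl member, -16.2 kcal/mol; the acetoxymethyl member, -13.2 kcal/mol; the propyl member, -10.8 kcal/mol.

Does the reaction energy go along with the barrier here?

Among the four members, in every pair that differs in both, the lower barrier in electronic energy above the separated molecules at ωB97M-V/def2-TZVP//B3LYP-D3(BJ)/def2-SVP in the gas phase goes with the lower reaction energy between the separate, relaxed molecules of the two sides.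

Now the lengths of the two new bonds at the transition state. The optimised structures have C4-C1 at 1.94 Å and C8-O9 at 2.13 Å at the transition state of the 1,3-dioxolan-2-yl member, and C4-C1 at 1.97 Å and C8-O9 at 2.06 Å at the transition state of the acetoxymethyl member. The remaining two members have C4-C1 at 1.99 Å and C8-O9 at 2.03 Å at the transition state of the propyl member, and C4-C1 at 1.99 Å and C8-O9 at 2.08 Å at the transition state of the difluoromethyl member.

And the C8-O9 distance at the transition state: does it go along with the barrier?

Among the four members, in every pair that differs in both, the lower barrier in electronic energy above the separated molecules at ωB97M-V/def2-TZVP//B3LYP-D3(BJ)/def2-SVP in the gas phase goes with the longer C8-O9 distance at the transition state; in two further pairs the barrier differs though that distance does not.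

Next comes the progress of the two new bonds at the transition state, and for it the bond orders are of Wiberg's kind, in the IAO basis, at B3LYP-D3(BJ)/def2-SVP. The transition state is central in all four members. C4-C1 has covered 53% of the way to its product bond order at the transition state of the 1,3-dioxolan-2-yl member, and C8-O9 has covered 33% of the way to its product bond order. At the transition state of the 1,3-dioxolan-2-yl member, C4-C1 is further along than C8-O9. Turning to the acetoxymethyl group, C4-C1 has covered 52% of the way to its product bond order at the transition state of the acetoxymethyl member, and C8-O9 has covered 38% of the way to its product bond order. With the propyl chain on C1, C4-C1 has covered 52% of the way to its product bond order at the transition state of the propyl member, and C8-O9 has covered 40% of the way to its product bond order. With the two fluorines in place, C4-C1 has covered 51% of the way to its product bond order at the transition state of the difluoromethyl member, and C8-O9 has covered 36% of the way to its product bond order.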